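The question: for the step `FC(F)(F)[n:1]1[n:4][cH:6][n:2][n:3]1>>FC(F)(F)[N-:1][N+:4]#[CH:6].[N:2]#[N:3]`, how high is the barrier and what does the transition state look like?

The forecaster saw the structures, the bonds that change, the level, the medium and the question; it saw no number from the calculation, neither an energy nor a length. The step drawn here, read from left to right, is a loss of dinitrogen from a 2-substituted tetrazole to a nitrile imine.

The drawing comes first. The reactant `FC(F)(F)[n:1]1[n:4][cH:6][n:2][n:3]1` is a five-membered ring of four nitrogens and one carbon. Going round it one meets N1, N4, C6, N2 and N3, and N3 is bonded back to N1. The trifluoromethyl group stands on N1, and C6 carries the one ring hydrogen. Two ring bonds break, C6-N2 and N1-N3. N2 and N3 then leave as `N#N`, drawn with a triple bond between them. N1, N4 and C6 stay linked as the open chain `[CH:6]#[N+:4][N-:1]C(F)(F)F`, with the trifluoromethyl group still on N1 and the hydrogen still on C6. That chain is drawn with a negative formal charge on N1, a positive formal charge on N4 and a triple bond in C6-N4.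

What would such a step cost? The forecaster reasoned that the price would be the opening of the ring and the loss of two sigma bonds. It argued that the incipient triple bond of dinitrogen would pay back only part of that price at the transition state. The forecaster reasoned that C6 had only hydrogen on it and that no conjugating group would help that end of the nitrile imine. From these costs the forecaster inferred a figure for the barrier. For the geometry the forecaster expected both breaking bonds to be stretched at the transition state, with N1-N3 the longer of the two and a figure for each. The forecaster judged that both bonds would be largely broken while the fragments had not yet relaxed, and it concluded that the transition state would be central.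

Now the calculation, taken one quantity at a time. The setting, unless another is named: enthalpy, M06-2X/def2-TZVP//B3LYP-D3(BJ)/def2-SVP, the gas phase, with a barrier measured from the reactant at its lowest located minimum. As for the height of the climb, the barrier in enthalpy above the reactant at its lowest located minimum in the gas phase, always with the saddle point and the minima on both sides as optimised at B3LYP-D3(BJ)/def2-SVP, comes to 30.0 kcal/mol at B3LYP-D3(BJ)/def2-SVP, 25.6 kcal/mol at B3LYP-D3(BJ)/def2-TZVP, 39.6 kcal/mol at ωB97X-D/def2-SVP, 35.8 kcal/mol at ωB97X-D/def2-TZVP and 34.5 kcal/mol at M06-2X/def2-TZVP. The blind forecast of 40.0 kcal/mol for the barrier in enthalpy above the reactant at its lowest located minimum at M06-2X/def2-TZVP//B3LYP-D3(BJ)/def2-SVP in the gas phase turned out 5.5 kcal/mol too high. For the step as a whole the calculation gives a reaction energy of 4.2 kcal/mol at M06-2X/def2-TZVP//B3LYP-D3(BJ)/def2-SVP in the gas phase, in enthalpy, between the separate, relaxed molecules of the two sides.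

The geometry of the saddle point comes next, one breaking bond at a time. The carbon-nitrogen bond starts from a C6-N2 distance of 1.36 Å at the reactant end of the path and reaches a C6-N2 distance of 1.75 Å at the transition state. The forecast of 1.95 Å for C6-N2 turned out 0.20 Å too long. On the other side of the ring, the nitrogen-nitrogen bond goes from an N1-N3 distance of 1.34 Å at the reactant end of the path to an N1-N3 distance of 2.31 Å at the transition state. The forecast of 2.15 Å for N1-N3 turned out 0.16 Å too short.

Bonding and charge come next, and bond orders are Wiberg bond orders in the IAO basis and charges are IAO charges, at B3LYP-D3(BJ)/def2-SVP. The saddle point has a bond order of 0.55 for C6-N2 at the transition state and a bond order of 0.24 for N1-N3. Within the departing pair and the remaining chain it has a bond order of 2.60 for N3-N2 and a bond order of 1.94 for C6-N4. The atom bearing the trifluoromethyl group passes from a charge of 0.07 e on N1 at the reactant end of the path to a charge of -0.28 e on N1 at the transition state. The ring carbon passes from a charge of 0.04 e on C6 at the reactant end of the path to a charge of -0.04 e on C6 at the transition state.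

What remains is the shape of the path. The path runs in two stages through a single transition state, with no minimum between them. As for the sequence, along the path C6-N2 lags behind N1-N3. The saddle point stands at a synchronicity of 0.84 at the transition state. C6-N2 stands at 59% of its change in bond order at the transition state, and N1-N3 stands at 81% of its change in bond order. The two breaking bonds have made 70% of their change in bond order on average. The blind forecast that the transition state would be central does not hold: this is a late transition state.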